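What does the barrier of the step `C/[C:2](c1ccccc1)=[S+:4]\[O-:5].FC(F)(F)[C:8]#[CH:6]>>C[C@@:2]1(c2ccccc2)[S:4][O:5][C:8](C(F)(F)F)=[CH:6]1` amount to, and which number deserves that name?

C2 carries a methyl group and a phenyl group and is double-bonded to S4, which bears a formal positive charge and is joined to O5, which bears a formal negative charge. In the alkyne, C8 carries the trifluoromethyl group and C6 carries a hydrogen. C2-C6 and O5-C8 form, so a five-membered ring closes, and C2-S4 drops to a single bond while C6-C8 drops from a triple to a double bond.

The step drawn here, read from left to right, is a 1,3-dipolar cycloaddition of a sulfine (a thiocarbonyl oxide) to an alkyne.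

From the structures, a nucleophilic sulfine meeting a strongly activated alkyne should react easily. The forecaster reasoned that two costs would raise the barrier. C2 would become a quaternary centre bearing methyl and phenyl. The phenyl ring should also twist out of conjugation with the dipole. For the overall step, the forecaster thought that the product would keep a weak sulfur-oxygen single bond and lose phenyl conjugation. The forecaster reasoned that the gain from consuming the alkyne would outweigh these losses and give a clearly downhill step.

Unless something else is named, an energy here is an electronic energy at ωB97M-V/def2-TZVP on geometries from B3LYP-D3(BJ)/def2-SVP in the gas phase, and a barrier is counted from the separated molecules. The calculation gives a 19.2 kcal/mol barrier in electronic energy above the separated molecules at ωB97M-V/def2-TZVP//B3LYP-D3(BJ)/def2-SVP in the gas phase. The blind forecast of 15.0 kcal/mol for the barrier in electronic energy above the separated molecules at ωB97M-V/def2-TZVP//B3LYP-D3(BJ)/def2-SVP in the gas phase was 4.2 kcal/mol too low.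

The bare electronic energy is only the starting kind. Next in line comes a 20.1 kcal/mol barrier in electronic energy with zero-point energy above the separated molecules at ωB97M-V/def2-TZVP//B3LYP-D3(BJ)/def2-SVP in the gas phase.

The enthalpy of activation is the enthalpy difference between the saddle point and the separated molecules, the heat that must go in at constant pressure to reach that point.

Its value here is a 19.6 kcal/mol barrier in enthalpy above the separated molecules at ωB97M-V/def2-TZVP//B3LYP-D3(BJ)/def2-SVP in the gas phase. Free energy comes next, with a 32.7 kcal/mol barrier in free energy (harmonic, 1 atm) above the separated molecules at ωB97M-V/def2-TZVP//B3LYP-D3(BJ)/def2-SVP in the gas phase. The treatment of the low modes then yields a 33.7 kcal/mol barrier in free energy (low modes after Grimme, 1 atm) above the separated molecules at ωB97M-V/def2-TZVP//B3LYP-D3(BJ)/def2-SVP in the gas phase. The standard state comes last, with a 30.8 kcal/mol barrier in free energy (harmonic, 1 M) above the separated molecules at ωB97M-V/def2-TZVP//B3LYP-D3(BJ)/def2-SVP in the gas phase and a 31.8 kcal/mol barrier in free energy (low modes after Grimme, 1 M) above the separated molecules at ωB97M-V/def2-TZVP//B3LYP-D3(BJ)/def2-SVP in the gas phase.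

The same geometries can also carry other levels of theory. The barrier in electronic energy above the separated molecules in the gas phase, always with the saddle point and the minima on both sides as optimised at B3LYP-D3(BJ)/def2-SVP, comes to 10.3 kcal/mol at B3LYP-D3(BJ)/def2-SVP, 14.4 kcal/mol at M06-2X/6-311+G(d,p), 12.4 kcal/mol at M06-2X/6-31G(d), 9.6 kcal/mol at PBE0-D3(BJ)/def2-SVP and 19.2 kcal/mol at ωB97M-V/def2-TZVP. Level by level, set against B3LYP-D3(BJ)/def2-SVP, M06-2X/6-311+G(d,p)//B3LYP-D3(BJ)/def2-SVP raises the barrier, counted from the separated molecules, by 4.1 kcal/mol, both in electronic energy in the gas phase, and set against B3LYP-D3(BJ)/def2-SVP, M06-2X/6-31G(d)//B3LYP-D3(BJ)/def2-SVP raises the barrier, counted from the separated molecules, by 2.1 kcal/mol, both in electronic energy in the gas phase. The remaining comparison is that set against B3LYP-D3(BJ)/def2-SVP, PBE0-D3(BJ)/def2-SVP//B3LYP-D3(BJ)/def2-SVP moves the barrier, counted from the separated molecules, by 0.7 kcal/mol, which counts as about the same, both in electronic energy in the gas phase.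

A continuum solvent is the final variable. For the first solvent, going from the gas phase to a conductor-like polarizable continuum model of acetonitrile at B3LYP-D3(BJ)/def2-SVP, in electronic energy, raises the barrier, counted from the separated molecules, by 1.8 kcal/mol. For the second, going from the gas phase to a conductor-like polarizable continuum model of toluene at B3LYP-D3(BJ)/def2-SVP, in electronic energy, raises the barrier, counted from the separated molecules, by 1.1 kcal/mol, and going from the gas phase to the SMD (solvation model based on density) continuum model of toluene at B3LYP-D3(BJ)/def2-SVP, in electronic energy, moves the barrier, counted from the separated molecules, by 0.8 kcal/mol, which counts as about the same.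

The step leads to `C[C@]1(c2ccccc2)C=C(C(F)(F)F)OS1`. It has a reaction energy of -48.1 kcal/mol in electronic energy between the minima at the two ends of the path at ωB97M-V/def2-TZVP//B3LYP-D3(BJ)/def2-SVP in the gas phase. It also has a reaction energy of -54.6 kcal/mol in electronic energy between the minima at the two ends of the path at B3LYP-D3(BJ)/def2-SVP in the gas phase. It further has a reaction energy of -51.6 kcal/mol in electronic energy between the separate, relaxed molecules of the two sides at ωB97M-V/def2-TZVP//B3LYP-D3(BJ)/def2-SVP in the gas phase. The blind forecast of -38.0 kcal/mol for the reaction energy in electronic energy between the separate, relaxed molecules of the two sides at ωB97M-V/def2-TZVP//B3LYP-D3(BJ)/def2-SVP in the gas phase was 13.6 kcal/mol too high.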